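The cyclopropyl member: `C[C:4]([CH3:7])=[CH:8]/[CH:6]=[N:1]/C1CC1>>C[C:4](=[CH2:7])/[CH:8]=[CH:6]\[NH:1]C1CC1`

The 4-nitrophenyl member: `C[C:4]([CH3:7])=[CH:8]/[CH:6]=[N:1]/c1ccc([N+](=O)[O-])cc1>>C[C:4](=[CH2:7])/[CH:8]=[CH:6]\[NH:1]c1ccc([N+](=O)[O-])cc1`

The two reactions shown share their class: either one, taken from left to right as drawn, is a [1,5] sigmatropic shift of hydrogen from a methyl group, cis to the imine carbon and facing the lone pair of nitrogen, to the nitrogen of a 1-azadiene, giving a dienamine.

Note to self: the single change between the two structures is the group on N1, a cyclopropyl ring in the cyclopropyl member and a 4-nitrophenyl ring in the 4-nitrophenyl member. Everything else in the drawings is shared, so the atom labels serve for both. Left-hand side, both members: an imine with N1 double-bonded to C6, C6 joined to C8, C8 double-bonded to C4, and C4 carrying two methyl groups. One of those methyls is C7, and H7 is one of its hydrogens. Right-hand side, both members: a dienamine, with C7 as a methylene end on C4 and the former H7 on N1. The bond changes are one set for both. H7-N1 forms. H7-C7 breaks. C7-C4 rises to a double bond. C8-C6 rises to a double bond. C4-C8 drops to a single bond. C6-N1 drops to a single bond. The varied group sits directly on N1 on each side, so it is on an atom whose bonds change. In the cyclopropyl member, one ring carbon of the three is bonded to N1; the other two ring carbons are further off. In the 4-nitrophenyl member, one ring carbon of the six is bonded to N1, and the nitro group stands on the ring carbon opposite it, further off.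

Two reaction energies within 1.0 kcal/mol of each other are too close to call; otherwise the more negative one is named as the lower; in the solvent model no structure is relaxed again: reactants and products stand as optimised in the gas phase; only the medium changes; the reaction energies stay electronic and at B3LYP-D3(BJ)/def2-SVP; either member's reaction energy is a difference between the reactant and the product, each at its lowest located minimum: right-hand side less left-hand side. Taken in the gas phase, the reaction energy is 6.0 kcal/mol in the cyclopropyl member's case and 0.6 kcal/mol in the 4-nitrophenyl member's: a difference of 5.4 kcal/mol, and the 4-nitrophenyl member lies lower. The cyclopropyl member's reaction energy in a conductor-like polarizable continuum model of toluene amounts to 6.3 kcal/mol, the 4-nitrophenyl member's to -0.4 kcal/mol: a difference of 6.7 kcal/mol, and the 4-nitrophenyl member lies lower. The difference, the 4-nitrophenyl member's reaction energy less the cyclopropyl member's, is what a formal exchange would cost or give: the 4-nitrophenyl member's reaction forwards together with the cyclopropyl member's backwards. On going from the gas phase to the conductor-like model of toluene the reaction energy of the cyclopropyl member shifts by +0.3 kcal/mol, the one of the 4-nitrophenyl member by -1.0 kcal/mol; that takes the difference from -5.4 kcal/mol to -6.7 kcal/mol: a change of 1.3 kcal/mol. Within the class (146 counted pairs from 120 reactions), signs aside, the median is 0.4 kcal/mol for a reaction energy's shift and 0.5 kcal/mol for a difference's change, and 0.9 kcal/mol bounds the change in eight pairs out of ten; a lower member is named in the gas phase in 95 pairs; in the conductor-like model of toluene that member stays lower in 87, gives way in none, and the call is too close in 8; the pairs counted for the class include this pair. Looking ahead to the next pair of this class, the difference in the gas phase is kept as the estimate in the conductor-like model of toluene, with 0.9 kcal/mol either way covering eight cases out of ten; the ranking is kept in 87 of 95 ranked pairs; in this class one reaction energy alone shifts no more than a difference changes: 0.4 kcal/mol against 0.5 kcal/mol in the median; the counts compare one setting with the other and give no verdict on the continuum model. Carried over unchanged, this pair's difference would be off by 1.3 kcal/mol, outside the 0.9 kcal/mol allowed; the 4-nitrophenyl member stays the lower member, in the gas phase and in the conductor-like model of toluene.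

How often such an estimate holds was counted on some computed cases of the class; for further cases it may hold less often.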